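`Fc1cc(F)cc(-c2cccc([C:8]3=[CH:6][C:7](=[O:1])[C:9](=[O:4])[O:5]3)c2)c1`

What sits on the reacting atoms as drawn? C8 carries a phenyl ring, and that ring bears, meta to C8, a second phenyl ring with two fluorine atoms, each of them meta to the bond between the two rings. C6 carries one hydrogen. C7 carries O1 as a carbonyl oxygen. C9 carries O4 as a carbonyl oxygen and is also bonded to O5.

The reaction as drawn is `Fc1cc(F)cc(-c2cccc([C:8]3=[CH:6][C:7](=[O:1])[C:9](=[O:4])[O:5]3)c2)c1>>Fc1cc(F)cc(-c2cccc([C:8]([CH:6]=[C:7]=[O:1])=[O:5])c2)c1.[C-:9]#[O+:4]`

The step drawn here, read from left to right, is a loss of carbon monoxide from a furan-2,3-dione to an alpha-oxoketene.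

How are these atoms linked in the reactant? The ring of `Fc1cc(F)cc(-c2cccc([C:8]3=[CH:6][C:7](=[O:1])[C:9](=[O:4])[O:5]3)c2)c1` has five atoms, which run C8, C6, C7, C9, O5 and back to C8. C8 and C6 share the ring's double bond, O5 joins C8 to C9, and the two carbonyl carbons C7 and C9 stand side by side.

Which bonds are lost? O5-C9 breaks and C9-C7 breaks. Both of these bonds end at C9, so C9 leaves the ring with O4 as its one remaining partner, and the ring is open.

What do the remaining bonds become? O5-C8 rises to a double bond, and C6-C8 drops to a single bond. C7-C6 rises to a double bond, and C9-O4 rises to a triple bond.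

What is new in the products? In the open chain `Fc1cc(F)cc(-c2cccc([C:8]([CH:6]=[C:7]=[O:1])=[O:5])c2)c1`, C8 now bears O5 as a ketone oxygen beside its phenyl ring, and C6 and C7 now form the ketene unit that ends in O1. The other product, `[C-:9]#[O+:4]`, holds C9 with a formal negative charge and O4 with a formal positive charge.

Barriers from the reactant at its lowest located minimum, in electronic energy, in the gas phase, on geometries optimised at B3LYP-D3(BJ)/def2-SVP.

From B3LYP-D3(BJ)/def2-SVP to ωB97M-V/def2-TZVP this step's barrier goes from 28.3 kcal/mol to 28.0 kcal/mol: by -0.3 kcal/mol. Its class, 219 steps computed alike, has a median of -0.5 kcal/mol for that change, with eight of ten from -2.4 kcal/mol to +0.3 kcal/mol: this step lies inside that span. Between B3LYP-D3(BJ)/def2-SVP and ωB97M-V/def2-TZVP the class's median move is small, -0.5 kcal/mol: on a next step of this class computed alike it is the allowance that counts: 1.9 kcal/mol around the barrier at B3LYP-D3(BJ)/def2-SVP with the median added, as in eight of ten or more of these steps. For this step the sum is 27.8 kcal/mol and the barrier at ωB97M-V/def2-TZVP 28.0 kcal/mol: 0.2 kcal/mol apart, within the allowance.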